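Student: How does the open chain in `NC(=O)[C:4](/[CH:1]=[CH:8]\[CH:6]=[CH2:3])=[O:2]>>NC(=O)[C:4]1=[CH:1][CH:8]=[CH:6][CH2:3][O:2]1` turn into a ring?

Tutor: Let us start with the bonds that have to be made and broken. One new bond forms, C3-O2, and that is the bond that closes the ring. Nothing else is cut in two: every other change in the drawing is a bond going from double to single or from single to double. Read along the chain. O2 is the carbonyl oxygen on C4, and C4 also carries the amide group. From C4 the chain runs through C1, C8 and C6 out to C3, the methylene end. On the left of the arrow C4-O2, C8-C1 and C3-C6 are double bonds, and C1-C4 and C6-C8 are single. On the right, C4-O2 drops to a single bond, C8-C1 drops to a single bond, C3-C6 drops to a single bond, C1-C4 rises to a double bond and C6-C8 rises to a double bond. The product as drawn carries a six-membered ring with one oxygen in it. The amide group stays on C4.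

As drawn, from left to right, this step is a 6 pi electrocyclic ring closure.

The drawing tells us which bonds change. It leaves open where on the path the transition state stands, how high it stands and how far the bond change has come there. For those we turn to the calculation. Unless something else is named, an energy here is an electronic energy at B3LYP-D3(BJ)/def2-SVP in the gas phase, and a barrier is counted from the minimum at the reactant end of the path. Charges are IAO charges and bond orders are Wiberg bond orders in the IAO basis.

Where does the transition state lie? The transition state lies at 45% of the stretch of the path in which the bonds change. Now look at the atoms C3 and O2 at that spot: at 45% of the stretch of the path in which the bonds change the electronic energy at B3LYP-D3(BJ)/def2-SVP in the gas phase is 16.6 kcal/mol above the minimum at the reactant end of the path, with C3-O2 at 1.97 Å (bond order 0.40).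

How high is the climb to that point? The calculation gives a barrier in electronic energy above the minimum at the reactant end of the path at B3LYP-D3(BJ)/def2-SVP in the gas phase that comes to 16.6 kcal/mol. Beside it the calculation places a barrier in electronic energy above the minimum at the reactant end of the path at ωB97M-V/def2-TZVP//B3LYP-D3(BJ)/def2-SVP in the gas phase that comes to 16.6 kcal/mol.

How far has the bond change come at the transition state? Judged by how far the bond change has come at the transition state, 39% (under 40% early, over 60% late), the transition state is early; the per cent of the stretch says where it lies on the way, which is another measure. Along the path the bonds change in one stage.

Where does C3-O2 reach the midpoint of its change? C3-O2 reaches half of its change at 53% of the stretch of the path in which the bonds change.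

Look once more at C3 and O2: at 99% of the stretch of the path in which the bonds change the electronic energy at B3LYP-D3(BJ)/def2-SVP in the gas phase is 1.5 kcal/mol above the minimum at the reactant end of the path, with C3-O2 at 1.50 Å (bond order 0.88). At 99% of that stretch the path is not yet at its end: the energy there lies 6.1 kcal/mol above the minimum at the product end of the path. The calculation assigns the step a -4.6 kcal/mol reaction energy in electronic energy between the minima at the two ends of the path at B3LYP-D3(BJ)/def2-SVP in the gas phase.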